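Notes on four bridged lactones losing carbon dioxide. Start with the drawing, methylthio member first: `CS[C:5]1=[CH:8][C@H:4]2[CH:6]=[CH:2][C@:10]1(C)[O:11][C:9]2=O>>CS[c:5]1[c:10](C)[cH:2][cH:6][cH:4][cH:8]1.O=[C:9]=[O:11]`. The core is a six-carbon ring spanned by a lactone bridge. C9 and O11 form that bridge, with C9 bonded to C4 and O11 bonded to C10. C10 also holds a methyl group. C5 carries the group that varies, and C5 is bonded straight to C10. On its other side C5 is double-bonded to C8, and C8 is bonded to C4. So the varied group stands on a neighbour of C10, two bonds away from C4, and on neither atom of a breaking bond.

The other three reactants have a different group at C5: the trifluoromethyl member `C[C@:10]12[CH:2]=[CH:6][C@H:4]([CH:8]=[C:5]1C(F)(F)F)[C:9](=O)[O:11]2`, the hydroxymethyl member `C[C@@:10]12[CH:2]=[CH:6][C@@H:4]([CH:8]=[C:5]1CO)[C:9](=O)[O:11]2` and the methoxy member `CO[C:5]1=[CH:8][C@@H:4]2[CH:6]=[CH:2][C@@:10]1(C)[O:11][C:9]2=O`. In all four, C4-C9 and C10-O11 break. C9 and O11 leave as carbon dioxide, and what remains becomes a benzene ring with the methyl group and the varied group on adjacent carbons. Sorting by the attached atom gives two pairs. Methylthio and methoxy reach C5 through a sulfur or an oxygen atom with lone pairs, whereas trifluoromethyl and hydroxymethyl reach C5 through carbon.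

The forecaster reasoned that the carbon-oxygen bond at C10 would loosen and leave partial positive character on C10. A group on C5 should act directly on that charge. The forecaster expected that the methylthio group would spread the charge best over its sulfur lone pairs and give the lowest barrier, but the premise is mistaken: C5 is the middle carbon of the allyl unit C10-C5-C8, so the charge cannot spread into a group on C5. On the same premise, the methoxy group should come second, because the inductive pull of its oxygen would offset part of its donation. The hydroxymethyl group would behave much like a plain alkyl group and should come third. The trifluoromethyl group should oppose any positive character on C10, and it would have the highest barrier.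

Now the energies: energies are given in electronic energy at ωB97M-V/def2-TZVP//B3LYP-D3(BJ)/def2-SVP in the gas phase, unless something else is named, and a barrier is counted from the reactant at its lowest located minimum. On the four barriers, the blind forecast that the barriers would rise in the order the methylthio member, the methoxy member, the hydroxymethyl member and the trifluoromethyl member does not hold: in rising order of the barrier in electronic energy above the reactant at its lowest located minimum at ωB97M-V/def2-TZVP//B3LYP-D3(BJ)/def2-SVP in the gas phase: the hydroxymethyl member, 16.9 kcal/mol, and the trifluoromethyl member, 17.3 kcal/mol, about the same; the methoxy member, 18.9 kcal/mol, and the methylthio member, 19.0 kcal/mol, about the same.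

A second set of barrier values belongs beside these. The members bound through sulfur and oxygen come with a barrier of 14.0 kcal/mol in electronic energy above the reactant at its lowest located minimum at B3LYP-D3(BJ)/def2-SVP in the gas phase for the methylthio member and a barrier of 13.7 kcal/mol in electronic energy above the reactant at its lowest located minimum at B3LYP-D3(BJ)/def2-SVP in the gas phase for the methoxy member. The members bound through carbon come with a barrier of 12.5 kcal/mol in electronic energy above the reactant at its lowest located minimum at B3LYP-D3(BJ)/def2-SVP in the gas phase for the trifluoromethyl member and a barrier of 11.9 kcal/mol in electronic energy above the reactant at its lowest located minimum at B3LYP-D3(BJ)/def2-SVP in the gas phase for the hydroxymethyl member. Worth keeping side by side: a range of 2.1 kcal/mol between the lowest and the highest value of the barrier in electronic energy above the reactant at its lowest located minimum at ωB97M-V/def2-TZVP//B3LYP-D3(BJ)/def2-SVP in the gas phase in the series, and a range of 2.1 kcal/mol between the lowest and the highest value of the barrier in electronic energy above the reactant at its lowest located minimum at B3LYP-D3(BJ)/def2-SVP in the gas phase in the series.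

Does the reaction energy change from member to member along with the barrier? In rising order of the reaction energy in electronic energy between the separate, relaxed molecules of the two sides at ωB97M-V/def2-TZVP//B3LYP-D3(BJ)/def2-SVP in the gas phase: the trifluoromethyl member, -42.3 kcal/mol; the hydroxymethyl member, -40.6 kcal/mol, and the methoxy member, -40.5 kcal/mol, and the methylthio member, -39.9 kcal/mol, about the same.

Then the transition states, and for them by bond order is meant the Wiberg bond order in the IAO basis, at B3LYP-D3(BJ)/def2-SVP. The transition state is early in all four members.

Member by member, then. The optimised saddle point of the methylthio member has lengths of 1.73 Å for C4-C9 and 1.95 Å for C10-O11 at the transition state of the methylthio member. In bond-order terms, C4-C9 has made 26% of its change in bond order, and C10-O11 has made 52% of its change in bond order. C10-O11 is further along than C4-C9 at the transition state of the methylthio member.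

Over to the trifluoromethyl member, with lengths of 1.74 Å for C4-C9 and 1.93 Å for C10-O11 at the transition state of the trifluoromethyl member. Here C4-C9 has made 27% of its change in bond order, and C10-O11 has made 50% of its change in bond order. At the transition state of the trifluoromethyl member, C4-C9 is less advanced than C10-O11.

The hydroxymethyl member shows lengths of 1.72 Å for C4-C9 and 1.95 Å for C10-O11 at the transition state of the hydroxymethyl member. Its bond orders give this: C4-C9 has made 25% of its change in bond order, and C10-O11 has made 50% of its change in bond order. At the transition state of the hydroxymethyl member, C10-O11 is further along than C4-C9.

Finally the methoxy member, with lengths of 1.72 Å for C4-C9 and 1.96 Å for C10-O11 at the transition state of the methoxy member. There C4-C9 has made 25% of its change in bond order, and C10-O11 has made 51% of its change in bond order. C10-O11 is further along than C4-C9 at the transition state of the methoxy member.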